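Notes to self on `c1cc([C@@H:7]([C:1]#[CH:9])[O:6][CH:2]=[CH2:4])co1>>c1cc([CH:7]=[C:1]=[CH:9][CH2:4][CH:2]=[O:6])co1`. Start with what hangs on the reacting atoms. C7 is the busy carbon: it carries the furan ring, the alkyne carbon C1 and the ether oxygen O6. C1 is triply bonded to the terminal carbon C9. On the other side of O6 sits a vinyl group, C2 doubly bonded to the methylene end C4. The furan ring itself is drawn unchanged on both sides.

Going from `[CH:9]#[C:1][C@@H:7]([O:6][CH:2]=[CH2:4])c1ccoc1` to `[O:6]=[CH:2][CH2:4][CH:9]=[C:1]=[CH:7]c1ccoc1`, the bookkeeping is this. C4-C9 forms. O6-C7 breaks. C2-O6 rises to a double bond, which gives the aldehyde. C7-C1 rises to a double bond, and C1-C9 goes from triple to double, so C7, C1 and C9 end up as an allene with the furan still on C7. C4-C2 drops to a single bond. At the saddle point the reacting atoms form a ring of six atoms: C4, C2, O6, C7, C1, C9.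

One point about method, so I do not trip over it later: the saddle point and the minima on both sides were optimised at B3LYP-D3(BJ)/def2-SVP in the gas phase, and all other levels are single points on those geometries.

How high is the barrier at the level of the geometries? What do the other levels give for it on the same geometries, and by how much does each differ? What comes out for the reaction energy?

Convention before any energy: what follows is electronic energy at B3LYP-D3(BJ)/def2-SVP in the gas phase wherever nothing else is named, with each barrier counted from the reactant at its lowest located minimum. For the climb to the saddle point the calculation finds a 23.1 kcal/mol barrier in electronic energy above the reactant at its lowest located minimum at B3LYP-D3(BJ)/def2-SVP in the gas phase. The product side comes with a reaction energy of -30.8 kcal/mol in electronic energy between the separate, relaxed molecules of the two sides at B3LYP-D3(BJ)/def2-SVP in the gas phase.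

Now the other basis sets under the same name. On the same geometries comes a 20.9 kcal/mol barrier in electronic energy above the reactant at its lowest located minimum at B3LYP-D3(BJ)/6-31G(d)//B3LYP-D3(BJ)/def2-SVP in the gas phase. As a shift, going from B3LYP-D3(BJ)/def2-SVP to B3LYP-D3(BJ)/6-31G(d)//B3LYP-D3(BJ)/def2-SVP, in electronic energy in the gas phase, lowers the barrier, counted from the reactant at its lowest located minimum, by 2.2 kcal/mol. Next I have a 21.4 kcal/mol barrier in electronic energy above the reactant at its lowest located minimum at B3LYP-D3(BJ)/def2-TZVP//B3LYP-D3(BJ)/def2-SVP in the gas phase. Here going from B3LYP-D3(BJ)/def2-SVP to B3LYP-D3(BJ)/def2-TZVP//B3LYP-D3(BJ)/def2-SVP, in electronic energy in the gas phase, lowers the barrier, counted from the reactant at its lowest located minimum, by 1.8 kcal/mol.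

Then the remaining three levels, one by one. Next in line is a 30.2 kcal/mol barrier in electronic energy above the reactant at its lowest located minimum at M06-2X/6-31G(d)//B3LYP-D3(BJ)/def2-SVP in the gas phase. Against the level of the geometries, going from B3LYP-D3(BJ)/def2-SVP to M06-2X/6-31G(d)//B3LYP-D3(BJ)/def2-SVP, in electronic energy in the gas phase, raises the barrier, counted from the reactant at its lowest located minimum, by 7.1 kcal/mol. Its reaction energy is a reaction energy of -26.7 kcal/mol in electronic energy between the separate, relaxed molecules of the two sides at M06-2X/6-31G(d)//B3LYP-D3(BJ)/def2-SVP in the gas phase. After that, going from B3LYP-D3(BJ)/def2-SVP to ωB97X-D/6-311+G(d,p)//B3LYP-D3(BJ)/def2-SVP, in electronic energy in the gas phase, raises the barrier, counted from the reactant at its lowest located minimum, by 5.5 kcal/mol. Finally, going from B3LYP-D3(BJ)/def2-SVP to ωB97M-V/def2-TZVP//B3LYP-D3(BJ)/def2-SVP, in electronic energy in the gas phase, raises the barrier, counted from the reactant at its lowest located minimum, by 6.4 kcal/mol.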